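`FC(F)(F)c1cccc([C:9]#[N+:8][O-:4])c1.C[C:1]#[CH:3]`

Notes on this one, for later use. The bonds that have to be made are C9-C3 and O4-C1, and the whole change is drawn as `FC(F)(F)c1cccc([C:9]#[N+:8][O-:4])c1.C[C:1]#[CH:3]>>C[c:1]1[o:4][n:8][c:9](-c2cccc(C(F)(F)F)c2)[cH:3]1`. As drawn, from left to right, this step is a 1,3-dipolar cycloaddition of a nitrile oxide to an alkyne.

Take the two molecules one at a time. In `FC(F)(F)c1cccc([C:9]#[N+:8][O-:4])c1` the chain runs C9, N8, O4: C9 carries the benzene ring, N8 has the formal plus charge and O4 the formal minus charge. The ring has a trifluoromethyl group meta to C9. In `C[C:1]#[CH:3]` the two alkyne carbons are C1, which carries the methyl group, and C3, which carries a hydrogen. Each new bond joins an end of the chain to an alkyne carbon: C9 and O4 are the two ends of the chain, C1 and C3 are the partners they meet.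

Now the other side, `C[c:1]1[o:4][n:8][c:9](-c2cccc(C(F)(F)F)c2)[cH:3]1`. The atoms C1, O4, N8, C9 and C3 stand in a ring of five atoms. C1 with its methyl group is bonded to O4, and C3 with its hydrogen is bonded to C9. C3-C1 is drawn triple in the alkyne and C9-N8 is drawn triple in the nitrile oxide; both are ring bonds on this side. The benzene ring and its trifluoromethyl group are drawn alike on both sides.

Conventions for the numbers below. What follows is electronic energy at B3LYP-D3(BJ)/def2-SVP in the gas phase, with each barrier counted from the complex of the two partners, wherever nothing else is named. By bond order is meant the Wiberg bond order in the IAO basis, by charge the IAO charge.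

The atoms to watch are C9 and C3 on one side, O4 and C1 on the other: once 1% of the stretch of the path in which the bonds change lies behind, the electronic energy at B3LYP-D3(BJ)/def2-SVP in the gas phase has come to 12.8 kcal/mol above the complex of the two partners; C9-C3 measures 2.50 Å (bond order 0.07), O4-C1 measures 2.62 Å (0.05).

Where does the transition state lie? The transition state comes at 22% of the stretch of the path in which the bonds change. How high does it stand? The calculation gives a 17.2 kcal/mol barrier in electronic energy above the complex of the two partners at B3LYP-D3(BJ)/def2-SVP in the gas phase. Beside it stands an 18.8 kcal/mol barrier in electronic energy above the complex of the two partners at ωB97M-V/def2-TZVP//B3LYP-D3(BJ)/def2-SVP in the gas phase. How far have the two forming bonds come there? At the transition state the two forming bonds stand, on average, at 18% of their change in bond order; under 40% counts as early and over 60% as late, so it is early; the per cent of the stretch measures something else, the place on the way. The path runs in one stage.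

Do C9-C3 and O4-C1 change together or one after the other? Along the path O4-C1 lags behind C9-C3. At which place in the stretch is each of them half changed? C9-C3 is half changed at 42% of the stretch of the path in which the bonds change; O4-C1 is half changed at 58% of that stretch.

Now back to the lengths of C9-C3 and O4-C1: once 49% of the stretch of the path in which the bonds change lies behind, the electronic energy at B3LYP-D3(BJ)/def2-SVP in the gas phase has come to 2.1 kcal/mol above the complex of the two partners; C9-C3 measures 1.84 Å (bond order 0.74), O4-C1 measures 2.16 Å (0.47).

The point at 49% of that stretch is not the path's end: its energy stands 78.0 kcal/mol above the minimum at the product end of the path. The calculation gives a reaction energy of -75.9 kcal/mol in electronic energy between the minima at the two ends of the path at B3LYP-D3(BJ)/def2-SVP in the gas phase.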